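`C=C/[CH:5]=[N+:6](/C)[O-:3].c1coc(C[C:9]#[CH:1])n1`

Two bonds have to be made, C5-C1 and O3-C9. Drawn with its labels, the reaction is `C=C/[CH:5]=[N+:6](/C)[O-:3].c1coc(C[C:9]#[CH:1])n1>>C=C[C@H:5]1[N:6](C)[O:3][C:9](Cc2ncco2)=[CH:1]1`. As drawn, from left to right, this step is a 1,3-dipolar cycloaddition of a nitrone to an alkyne.

In the nitrone, C5 carries a vinyl group and one hydrogen and is drawn doubly bonded to N6. N6 carries a methyl group and a formal positive charge, and O3, bonded to N6, carries a formal negative charge. In the alkyne, C1 is the terminal carbon of the triple bond and holds one hydrogen, while C9 is the inner carbon and carries a methylene group that leads to an oxazole ring.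

Joining C5 to C1 and O3 to C9 closes a ring of five atoms: C5, N6, O3, C9 and C1. Inside that ring, C5-N6 drops to a single bond. C1-C9 is drawn triple in the alkyne and double in the ring. N6-O3 is drawn single on both sides, and the formal charges on N6 and O3 are gone from the drawn ring. The vinyl group stays on C5, the methyl group on N6, and the methylene group on C9. The carbon C1 keeps its hydrogen and C5 keeps its own.

To put heights on this path, the level is B3LYP-D3(BJ)/def2-SVP in the gas phase, the energies are given in electronic energy and a barrier is counted from the complex of the two partners, unless something else is named. Bond orders are Wiberg bond orders in the IAO basis. How high is the barrier to joining the two molecules into this ring? The climb comes out as a barrier of 19.8 kcal/mol in electronic energy above the complex of the two partners at B3LYP-D3(BJ)/def2-SVP in the gas phase. Beside it stands a barrier of 20.5 kcal/mol in electronic energy above the complex of the two partners at ωB97M-V/def2-TZVP//B3LYP-D3(BJ)/def2-SVP in the gas phase.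

Where on the path does the transition state lie? 42% of the stretch of the path in which the bonds change lies before the transition state. Judged by how far the bond changes have come at the transition state, 32% on average (under 40% early, over 60% late), the transition state is early; the per cent of the stretch says where it lies on the way, which is another measure. Along the path the bonds change in one stage.

How long are the new bonds C5-C1 and O3-C9 along the path, and what bond orders do they carry? 51% into the stretch of the path in which the bonds change, the electronic energy at B3LYP-D3(BJ)/def2-SVP in the gas phase stands at 18.5 kcal/mol above the complex of the two partners; C5-C1 is 2.09 Å long (bond order 0.46), O3-C9 is 1.97 Å long (0.44). Then, for the same pair C5-C1 and O3-C9, 97% into that stretch the energy stands at -23.1 kcal/mol; C5-C1 is 1.58 Å long (bond order 0.94), O3-C9 is 1.45 Å long (0.97). The path goes on beyond the point at 97% of that stretch: the energy there is still 11.3 kcal/mol above the minimum at the product end of the path. The calculation finds a reaction energy of -34.4 kcal/mol in electronic energy between the minima at the two ends of the path at B3LYP-D3(BJ)/def2-SVP in the gas phase.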